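`C/[N+:8]([CH2-:6])=[CH:4]\C#N.COC(=O)[CH:5]=[CH2:2]`

The two reactions share one partner, `[CH2-:6]/[N+:8](C)=[CH:4]/C#N`, a chain of C4, N8 and C6 with a cyano group on C4, a methyl group on N8 and an unsubstituted methylene end at C6. The other partner is an alkene with a methylene end at C2 and a substituent at C5: a methoxycarbonyl group in `[CH2:2]=[CH:5]C(=O)OC`, a tert-butyl group in `[CH2:2]=[CH:5]C(C)(C)C`. C4-C2 and C6-C5 form in the same step, and C2-C5 and C4-N8 drop to single bonds. The products, `COC(=O)[C@@H:5]1[CH2:2][C@H:4](C#N)[N:8](C)[CH2:6]1` and `C[N:8]1[CH2:6][C@@H:5](C(C)(C)C)[CH2:2][C@H:4]1C#N`, are five-membered rings. The one change in structure stands on C5, an atom that gains a bond, and C2, the atom next to it, gains the other new bond on the alkene side.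

Three questions arise. How high is the barrier with each group? What happens at C6-C5, the bond that forms on the substituted carbon, and at C4-C2? How evenly do the two new bonds grow, and where does each reaction end?

What follows is electronic energy at ωB97M-V/def2-TZVP on geometries from B3LYP-D3(BJ)/def2-SVP in the gas phase wherever nothing else is named, with each barrier counted from the separated molecules. In the comparison of the two groups on C5, from the tert-butyl member to the methoxycarbonyl member the barrier in electronic energy above the separated molecules at ωB97M-V/def2-TZVP//B3LYP-D3(BJ)/def2-SVP in the gas phase goes down by 11.0 kcal/mol, from 5.6 kcal/mol to -5.4 kcal/mol.

Attention now moves to the two transition states, which the calculation describes as endo for the methoxycarbonyl member, with its carbonyl group s-cis to the reacting C2-C5 double bond, and as endo for the tert-butyl member. The inquiry starts with the bond that reaches the substituted atom. At C5, C6-C5 at the transition state of the tert-butyl member, 2.39 Å, is shorter than that bond at the transition state of the methoxycarbonyl member, 2.51 Å. The new bond at the methylene end of the alkene comes next, and for this distance C4-C2 at the transition state of the tert-butyl member, 2.40 Å, is longer than that bond at the transition state of the methoxycarbonyl member, 2.31 Å. Within each member the two distances can also be set against each other. C6-C5 at the transition state of the methoxycarbonyl member, 2.51 Å, is longer than C4-C2, 2.31 Å, while C4-C2 at the transition state of the tert-butyl member, 2.40 Å, and C6-C5, 2.39 Å, are about the same.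

Distances alone leave open how far the bonding itself has come, and that question calls for bond orders. By bond order is meant the Wiberg bond order in the IAO basis, at B3LYP-D3(BJ)/def2-SVP. Read in this way, the mean share of their change in bond order that the two forming bonds have made at the transition state of the tert-butyl member, 29%, is larger than that at the transition state of the methoxycarbonyl member, 22%. The transition state is early in both members. Within the tert-butyl member the two new bonds can be compared directly: C6-C5 and C4-C2 are about equally far along at the transition state of the tert-butyl member. The evenness of the two bond changes has its own measure: the synchronicity at the transition state of the methoxycarbonyl member, 0.80, is smaller than that at the transition state of the tert-butyl member, 0.96.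

Then comes the end of the step, the closed ring: the reaction energy in electronic energy between the separate, relaxed molecules of the two sides at ωB97M-V/def2-TZVP//B3LYP-D3(BJ)/def2-SVP in the gas phase for the methoxycarbonyl member, -63.5 kcal/mol, is higher than that for the tert-butyl member, -65.5 kcal/mol. For the same two transition states, the barrier in electronic energy above the separated molecules at B3LYP-D3(BJ)/def2-SVP in the gas phase for the tert-butyl member, 2.3 kcal/mol, is higher than that for the methoxycarbonyl member, -8.8 kcal/mol.

Does the length of a forming bond at the transition state go along with the barrier here?

In this pair the lower barrier in electronic energy above the separated molecules at ωB97M-V/def2-TZVP//B3LYP-D3(BJ)/def2-SVP in the gas phase goes with the shorter C4-C2 distance at the transition state.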